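What sits at the reacting atoms of `C[c:5]1[n:3][n:10][cH:4][n:11][n:1]1.CS[C:6]#[CH:7]>>CS[C:6]1=[CH:7][C@:5]2(C)[N:3]=[N:10][C@H:4]1[N:11]=[N:1]2`? The six-membered ring of `C[c:5]1[n:3][n:10][cH:4][n:11][n:1]1` holds four nitrogens and two carbons. C5 bears a methyl group and C4 a hydrogen, and these two carbons stand opposite each other, linked through N3 and N10 on one side and through N1 and N11 on the other. In `[CH:7]#[C:6]SC`, C6 bears a methylthio group and C7 a hydrogen.

The step drawn here, read from left to right, is a Diels-Alder reaction of an azine with an alkyne.

Which new bonds join the two molecules? C5-C7 forms and C4-C6 forms. The methyl-bearing ring carbon takes the hydrogen-bearing alkyne carbon, and the hydrogen-bearing ring carbon takes the alkyne carbon with the methylthio group.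

What becomes of the bonds around them? C5-N1, C5-N3, N11-C4 and N10-C4 each drop to a single bond. N1-N11 and N3-N10 each rise to a double bond. C7-C6, a triple bond in the alkyne, is a double bond in the product.

What is new in `CS[C:6]1=[CH:7][C@:5]2(C)[N:3]=[N:10][C@H:4]1[N:11]=[N:1]2`? It is a bicyclic cage: C5 and C4 are bridgeheads, joined by three bridges of two atoms each, and each bridge holds a double bond.

On geometries from B3LYP-D3(BJ)/def2-SVP throughout: electronic energies in the gas phase, with barriers from the separated molecules. From B3LYP/def2-SVP to B3LYP-D3(BJ)/def2-SVP this step's barrier goes from 21.6 kcal/mol to 12.9 kcal/mol: by -8.7 kcal/mol. Eight of ten of the 182 steps of its class computed alike show a move between -10.9 kcal/mol and -7.2 kcal/mol, with a median of -9.1 kcal/mol: this step lies inside that span. In eight of ten or more of these steps the class's median, added to the barrier at B3LYP/def2-SVP, gave the barrier at B3LYP-D3(BJ)/def2-SVP to within 1.9 kcal/mol: on a next step of the class computed alike allow for that much. This step's own barriers, 21.6 kcal/mol at B3LYP/def2-SVP and 12.9 kcal/mol at B3LYP-D3(BJ)/def2-SVP, differ by 8.7 kcal/mol; the median puts the sum at 12.5 kcal/mol, a distance of 0.4 kcal/mol: within the allowance. This step is one of the 182 steps counted.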